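I take the step as drawn and read it slowly: `C[C@@:1](c1cccc(Cl)c1)([CH2:6][CH:2]=[CH2:8])[CH:9]=[CH2:3]>>C/[C:1](c1cccc(Cl)c1)=[CH:9]/[CH2:3][CH2:8][CH:2]=[CH2:6]`.

The forecaster thought of C1 at once, the quaternary carbon with its methyl group and its aryl ring. I look at the same atoms. As drawn, from left to right, this step is a Cope rearrangement.

I trace the reacting atoms one by one. The chain runs C8, C2, C6, C1, C9, C3. C8 and C3 are terminal methylene carbons. C2 and C9 are inner alkene carbons. C6 is a methylene carbon joined to C1. C1 has four carbon neighbours: the methyl carbon, one carbon of the ring, C6 and C9. The ring carries a chlorine.

Now I commit to the bond changes. C6-C1 breaks. C8-C3 forms, between the two ends of that chain. C2-C6 rises to a double bond. C1-C9 rises to a double bond as well. C8-C2 drops to a single bond, and C9-C3 drops to a single bond too. That is the whole drawing. The methyl group and the ring stay on C1.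

Next comes the forecaster's line of thought on the energy. It reasoned that the aryl ring could spread the partial radical character developing on C1 as C6-C1 stretches. The forecaster argued that the new alkene at C1-C9 would be trisubstituted and conjugated with the ring. The reactant's two terminal alkenes were expected to compare poorly with that. The step should therefore be clearly exothermic, in the forecaster's view. It expected the substituents on C1 to pull the barrier well below that of an unsubstituted diene.

Then its line of thought on the geometry. The forecaster reasoned that the aryl help would bias the transition state toward a loose, somewhat dissociative structure. It judged that C6-C1 would be the longer partial bond there, with C8-C3 slightly shorter. And where would the transition state lie? It thought the exothermicity would push toward an earlier structure. It thought the aryl-assisted loosening would push toward a later one. The forecaster concluded that the two pushes would cancel and leave a central transition state.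

I leave the drawing now and turn to the calculation. The setting, unless another is named: electronic energy, M06-2X/def2-TZVP//B3LYP-D3(BJ)/def2-SVP, the gas phase, with a barrier measured from the reactant at its lowest located minimum.

My first question is where the product lies relative to the reactant. The two ends are separated by a reaction energy of -4.0 kcal/mol between the reactant and the product, each at its lowest located minimum, in electronic energy at M06-2X/def2-TZVP//B3LYP-D3(BJ)/def2-SVP in the gas phase.

How high is the pass between them? The saddle point stands at a 35.9 kcal/mol barrier above the reactant at its lowest located minimum, in electronic energy at M06-2X/def2-TZVP//B3LYP-D3(BJ)/def2-SVP in the gas phase. The blind forecast of 29.0 kcal/mol for the barrier in electronic energy above the reactant at its lowest located minimum at M06-2X/def2-TZVP//B3LYP-D3(BJ)/def2-SVP in the gas phase proved 6.9 kcal/mol too low.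

What does the path look like between the ends? The path has a single stage.

I go to the bond that breaks. The calculation opens with a C6-C1 distance of 1.56 Å at the reactant end of the path and arrives at a C6-C1 distance of 2.13 Å at the transition state. The forecast of 2.25 Å for C6-C1 proved 0.12 Å too long, which counts as a hit.

I go on to the bond that forms. The optimised saddle point has a C8-C3 distance of 2.16 Å. The forecast of 2.15 Å for C8-C3 proved 0.01 Å too short, which counts as a hit. The path then ends with a C8-C3 distance of 1.55 Å at the product end of the path. I set the two side by side. C8-C3 at the transition state, 2.16 Å, and C6-C1, 2.13 Å, are about the same.

Distances alone leave me short of the electrons, so I need another measure. The charges are IAO charges and the bond orders are of Wiberg's kind, in the IAO basis, at B3LYP-D3(BJ)/def2-SVP.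

I begin with the two bonds at the heart of the step. The saddle point has a C8-C3 bond order of 0.41 at the transition state and a C6-C1 bond order of 0.44. The chain bonds come next, and the pair bound for double bonds shows a C2-C6 bond order of 1.43 and a C1-C9 bond order of 1.36. The pair bound for single bonds shows a C8-C2 bond order of 1.48 and a C9-C3 bond order of 1.50.

I check the charges at the two ends of the breaking bond, each beside its starting value. C6 goes with a charge of -0.23 e on C6 at the reactant end of the path and a charge of -0.26 e on C6 at the transition state. C1 goes with a charge of 0.04 e on C1 at the reactant end of the path and a charge of 0.03 e on C1 at the transition state.

Last question: how far along is the step at the saddle point? C8-C3 stands at 42% of its change in bond order, and C6-C1 stands at 54% of its change in bond order. On average the two forming and breaking bonds stand at 48% of their change in bond order. The calculation adds a synchronicity of 0.88 at the transition state. The blind forecast that the transition state would be central holds: this is a central transition state.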